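`COC(=O)[C:9]1=[C:1](c2ccccc2F)[N:10](C)[C:7](=[O:8])[C:6]1=[O:2]>>COC(=O)[C:9](/[C:1](c1ccccc1F)=[N:10]/C)=[C:6]=[O:2].[C-:7]#[O+:8]`

`CC[C:1]1=[C:9](C(=O)OC)[C:6](=[O:2])[C:7](=[O:8])[N:10]1C>>CC/[C:1]([C:9](C(=O)OC)=[C:6]=[O:2])=[N:10]\C.[C-:7]#[O+:8]`

Read from left to right, both reactions drawn here are of one class: each is a loss of carbon monoxide from a pyrrole-2,3-dione to an imidoylketene.

The 2-fluorophenyl member and the ethyl member differ at one position: C1 carries a 2-fluorophenyl group in the first reactant and an ethyl group in the second. All other atoms of the two reactants are drawn alike. Each reactant is built on a five-membered ring of one nitrogen and four carbons. Around this ring, N10 bears a methyl group, C7 is a carbonyl carbon double-bonded to O8, C6 is a carbonyl carbon double-bonded to O2, and C9 bears a methyl ester group and is double-bonded to C1.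

In both members two bonds break, N10-C7 and C7-C6, and no new bond forms. The ring is thereby opened, and C7 departs with O8. In the drawn products C9-C1 drops to a single bond, while N10-C1 and C6-C9 each rise to a double bond and C7-O8 rises to a triple bond.

The varied group stands on C1, which is not an end of either broken bond. C1 is directly bonded to N10, an end of N10-C7, and to C9, and both of these bonds of C1 change order in the drawing.

The products are carbon monoxide, made up of C7 and O8, and an open-chain imidoylketene. In it, C1 is an imine carbon carrying the varied group, N10 keeps its methyl group, and C9 carries the ester group and is joined to the ketene carbon C6 and its oxygen O2.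

The barriers are told in electronic energy, in the gas phase; the two barriers have one kind of zero: the reactant at its lowest located minimum; gaps of 1.0 kcal/mol or less are left uncalled; no structure is optimised anew for either level: the geometries are those of B3LYP-D3(BJ)/def2-SVP.

At B3LYP-D3(BJ)/def2-SVP the calculation gives 45.4 kcal/mol for the 2-fluorophenyl member and 48.4 kcal/mol for the ethyl member; the 2-fluorophenyl member's is the lower by 3.0 kcal/mol.

At B3LYP-D3(BJ)/def2-TZVP the barrier is 40.5 kcal/mol for the 2-fluorophenyl member and 43.8 kcal/mol for the ethyl member; between the two lies a gap of 3.3 kcal/mol, the 2-fluorophenyl member being the lower.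

Set against B3LYP-D3(BJ)/def2-SVP, B3LYP-D3(BJ)/def2-TZVP moves the 2-fluorophenyl member's barrier by -4.9 kcal/mol and the ethyl member's by -4.6 kcal/mol; with its sign, as the ethyl member's barrier less the 2-fluorophenyl member's, the gap reads +3.0 kcal/mol and then +3.3 kcal/mol: a move of 0.3 kcal/mol.

Across 202 counted pairs of 139 reactions in this class, the median size of a barrier's move is 5.1 kcal/mol, that of a gap's move 0.3 kcal/mol; 0.5 kcal/mol or less holds for eight of ten gaps; 139 of the pairs have a gap that is called at B3LYP-D3(BJ)/def2-SVP: at B3LYP-D3(BJ)/def2-TZVP the order is kept in 126 of these, turned round in none and too close to call in 13; the count holds this pair too.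

Turning to a further pair of the class, take the gap at B3LYP-D3(BJ)/def2-SVP as the estimate of the gap at B3LYP-D3(BJ)/def2-TZVP, usually to within 0.5 kcal/mol; a single barrier is another matter: its median move, 5.1 kcal/mol, is at least twice the gap's, 0.3 kcal/mol; how true either level is lies outside these numbers.

The gap of this pair moves by 0.3 kcal/mol, which lies within the 0.5 kcal/mol of eight in ten; the pair's order holds: the 2-fluorophenyl member has the lower barrier at B3LYP-D3(BJ)/def2-SVP and at B3LYP-D3(BJ)/def2-TZVP.

How often such an estimate holds was counted on some computed cases of the class; for further cases it may hold less often.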